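`C[C:5]#[N+:6][CH-:8]/[C:9](C)=[N:2]/c1cccc(F)c1`

What exactly changes between the two sides of this step?

Let us read the drawing, in which methyl groups sit on C5 and C9 and a phenyl ring with a meta fluorine sits on N2: `C[C:5]#[N+:6][CH-:8]/[C:9](C)=[N:2]/c1cccc(F)c1>>C[c:5]1[n:6][cH:8][c:9](C)[n:2]1-c1cccc(F)c1`. The step drawn here, read from left to right, is a ring closure of a C-imidoyl nitrile ylide to an imidazole.

On the left stands a single open-chain molecule, with a chain running C5, N6, C8, C9, N2 and its two ends unjoined. C5 is triple-bonded to N6, which carries a formal plus charge, and C8 is a carbon with one hydrogen and a formal minus charge. C9 is double-bonded to N2. On the right stands one neutral molecule, an imidazole, a five-membered ring holding two nitrogens. The one new bond is C5-N2, and it closes that ring. No bond breaks. Written with localised bonds, the product has C5-N6 as a double bond where the left side has a triple bond. C8-C9 rises to a double bond, and C9-N2 drops to a single bond. The formal charges on N6 and C8 are gone on the right. N6 ends as the ring nitrogen with no substituent, and N2 as the ring nitrogen bearing the fluorophenyl group.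

For both reaction energies the reactant side's energy is taken off the product side's: a difference between the reactant and the product, each at its lowest located minimum; geometries, harmonic frequencies and energies are all computed at B3LYP-D3(BJ)/def2-SVP in the gas phase; the class is one in which one molecule becomes another; 298.15 K, every species an ideal gas at 1 atm. This step's reaction energy: -56.0 kcal/mol in electronic energy, -51.3 kcal/mol in free energy; the correction is +4.7 kcal/mol. This correction is made of +1.9 kcal/mol in zero-point energy and thermal enthalpy and +2.8 kcal/mol in the entropy term. Class aside, over 14,077 computed steps in which one molecule becomes another, none larger than 26 non-hydrogen atoms, the median correction is 0.0 kcal/mol, four in five from -1.7 kcal/mol to +2.8 kcal/mol; for a step whose class is not counted, that gives: the electronic reaction energy as it stands, margin 2.8 kcal/mol. In this one class 43 steps are counted: median correction +4.9 kcal/mol, four fifths of them between +4.0 kcal/mol and +5.7 kcal/mol; the step told here stands inside that range. To estimate the reaction energy in free energy of a further step of this class, add 4.9 kcal/mol to its electronic reaction energy and allow 0.9 kcal/mol (how far that range reaches from its median); neither margin says how accurate a reaction energy is at this level: each measures the spread of the correction. This step by the coarser rule: -56.0 kcal/mol unchanged, against -51.3 kcal/mol from the calculation, a gap of 4.7 kcal/mol, outside that rule's margin of 2.8 kcal/mol. Worked with the class's median, -56.0 kcal/mol plus 4.9 kcal/mol comes to -51.1 kcal/mol, 0.2 kcal/mol from the computed -51.3 kcal/mol, inside the class's margin of 0.9 kcal/mol; of the two the class's rule lands nearer. B3LYP-D3(BJ)/def2-SVP puts this step's electronic reaction energy too high: on the same geometries ωB97M-V/def2-TZVP gives -63.2 kcal/mol.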